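`O=[C:2]=[CH:5]F.C1COC(C[CH:3]=[O:9])O1`

The bonds at issue are C5-C3, C2-O9, C5-C2 and C3-O9, in the reaction as drawn: `O=[C:2]=[CH:5]F.C1COC(C[CH:3]=[O:9])O1>>O=[C:2]1[C@H:5](F)[C@@H:3](CC2OCCO2)[O:9]1`. As drawn, from left to right, this step is a [2+2] cycloaddition of a ketene with a carbonyl compound to a beta-lactone. The left side holds two molecules. One, `O=[C:2]=[CH:5]F`, is a ketene that bears fluorine, with C2 as its central carbon and C5 as the carbon carrying the fluorine. The other, `[O:9]=[CH:3]CC1OCCO1`, is an aldehyde, with C3 as its carbonyl carbon and O9 as its carbonyl oxygen. A methylene group links that carbonyl carbon to a dioxolane, a saturated five-membered ring with two oxygens. The right side holds one molecule, `O=[C:2]1[O:9][C@H:3](CC2OCCO2)[C@H:5]1F`, a beta-lactone whose ring has four members. New on this side is C5-C3, which joins the fluorine-bearing carbon to the former aldehyde carbon. Also new is C2-O9, which closes the ring between the former ketene carbon and the former carbonyl oxygen. C5-C2 drops to a single bond, and C3-O9 drops to a single bond; the double bonds drawn there on the left are gone. C2 is now the carbonyl carbon of the lactone, and O9 its ring oxygen. The fluorine on C5 and the dioxolane-bearing methylene on C3 now stand on adjacent ring carbons. The product is drawn with a defined configuration at each of these two carbons. The class is one in which two molecules become one; the geometries, the harmonic frequencies and the energies all come from one level, B3LYP-D3(BJ)/def2-SVP in the gas phase; a reaction energy here is the product side's energy less the reactant side's, taken between the separate, relaxed molecules of the two sides. This step has an electronic reaction energy of -48.0 kcal/mol; with zero-point energy it stands at -42.8 kcal/mol: a correction of +5.2 kcal/mol. Zero-point energy is what vibrations hold even at absolute zero; one molecule made from two has more vibrations than the two had together. Over all 22,029 computed steps in which two molecules become one, whatever their class, none larger than 28 non-hydrogen atoms, the middle one of the corrections is +4.5 kcal/mol; four in five stay between +3.4 kcal/mol and +5.6 kcal/mol; for a step whose class is not counted, that gives: electronic reaction energy plus 4.5 kcal/mol, margin 1.1 kcal/mol. That margin comes from the classes counted, most of them cycloadditions, and holds less often outside them. Within the class, over 383 counted steps, the correction has its median at +4.8 kcal/mol; +4.2 kcal/mol to +5.2 kcal/mol holds four of five; this step's own correction lies at the upper end of that range. For a further step of the class: add 4.8 kcal/mol to its electronic reaction energy to obtain the one with zero-point energy; margin 0.6 kcal/mol, that range's farthest reach from its median; it is the correction's spread that the margin measures: how accurate the reaction energy is at this level is another matter. For this step the coarser estimate is -43.5 kcal/mol, the computed value -42.8 kcal/mol: 0.7 kcal/mol away, inside the coarser rule's margin of 1.1 kcal/mol. By the class's median, -48.0 kcal/mol plus 4.8 kcal/mol, the estimate for this step is -43.2 kcal/mol: a gap of 0.4 kcal/mol to the computed -42.8 kcal/mol, inside the class's margin of 0.6 kcal/mol; of the two the class's rule lands nearer.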